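`FC(F)(F)C[C:6](CC(F)(F)F)=[O+:5][O-:7]`

Groups at the reacting atoms, as drawn. C6 carries two identical arms, each a methylene carbon capped by a trifluoromethyl group, and its third neighbour is O5, double-bonded to it and bearing a formal positive charge. O5 also holds O7, a terminal oxygen with a formal negative charge and no other neighbour. Note to self: both arms are the same, so there is one kind of substituent at C6, and neither oxygen carries any group. The step as drawn: `FC(F)(F)C[C:6](CC(F)(F)F)=[O+:5][O-:7]>>FC(F)(F)C[C:6]1(CC(F)(F)F)[O:7][O:5]1`. As drawn, from left to right, this step is a closure of a carbonyl oxide to a dioxirane. In the reactant C6, O5 and O7 make an open chain, with O5 in the middle and C6 and O7 at its ends. One new bond forms, C6-O7, joining those two ends. C6-O5 drops to a single bond. What is new in the product is a three-membered ring of one carbon and two oxygens. C6 now bears both oxygens beside its two arms, and O5 and O7 each have two single bonds and no formal charge. The geometries come from B3LYP-D3(BJ)/def2-SVP; the barriers, electronic energies in the gas phase, count from the reactant at its lowest located minimum. From M06-2X/def2-TZVP to ωB97M-V/def2-TZVP this step's barrier goes from 24.3 kcal/mol to 21.4 kcal/mol: by -2.9 kcal/mol. Computed alike, 32 steps of its class show a median move of -2.5 kcal/mol; the middle eight tenths reach from -2.8 kcal/mol to -2.3 kcal/mol: this step lies under the lower end of that span. Take the barrier at M06-2X/def2-TZVP of a next step computed alike and add the median of its class; the barrier at ωB97M-V/def2-TZVP should lie within 0.3 kcal/mol of that: the sum lay that near in eight of ten or more of the steps counted. Taken as it is, this step's barrier at M06-2X/def2-TZVP misses the one at ωB97M-V/def2-TZVP by 2.9 kcal/mol; the class's median added gives a sum of 21.8 kcal/mol, 0.4 kcal/mol away: outside the allowance. The 32 steps counted include this step.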